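`F[C:7](F)(F)[S@+:9]([CH2-:2])[CH2:1][CH3:6]>>F[C:7](F)(F)[S:9][CH3:2].[CH2:1]=[CH2:6]`

`Brc1ccc([S@+:9]([CH2-:2])[CH2:1][CH3:6])cc1>>Brc1ccc([S:9][CH3:2])cc1.[CH2:1]=[CH2:6]`

The two reactions drawn here belong to one class: read from left to right, each is an alpha',beta elimination of a free sulfonium ylide over five centres, the ylide carbon taking the beta hydrogen, giving an alkene and a sulfide.

Both reactions share one reacting core: the positively charged sulfur S9 carries an ethyl group, attached through C1 with C6 as its methyl end, and a negatively charged methylene carbon, C2. Each reactant is therefore a sulfonium ylide, and the third substituent on S9 is the one point of difference. In the trifluoromethyl member, this substituent is a trifluoromethyl group attached through its carbon, C7. In the 4-bromophenyl member, it is a benzene ring attached through one ring carbon, with bromine on the ring carbon para to that attachment. The changed group thus stands directly on S9, an atom that loses a bond in the reaction. H6 begins on C6. In the same step, H6-C2 forms, while H6-C6 and C1-S9 break. C6-C1 rises to a double bond, and C2 becomes the carbon of a methyl group on neutral S9. C1 and C6 leave as ethene in both reactions. The other product is methyl trifluoromethyl sulfide from the trifluoromethyl member and 4-bromophenyl methyl sulfide from the 4-bromophenyl member.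

Either member's barrier starts from the reactant at its lowest located minimum; both kinds of energy are computed on one set of geometries, optimised at B3LYP-D3(BJ)/def2-SVP, with the harmonic frequencies from there; no lower barrier is named where the two lie within 1.0 kcal/mol; the barriers are given at B3LYP-D3(BJ)/def2-SVP, in the gas phase, all of them; 298.15 K and 1 atm, ideal gas, are the conditions of the free energies. The barriers in electronic energy are 13.3 kcal/mol for the trifluoromethyl member and 12.0 kcal/mol for the 4-bromophenyl member; the gap is 1.3 kcal/mol, and the lower barrier is the 4-bromophenyl member's. In free energy the barrier is 11.8 kcal/mol for the trifluoromethyl member and 9.9 kcal/mol for the 4-bromophenyl member; the gap is 1.9 kcal/mol, and the lower barrier is the 4-bromophenyl member's. Between electronic energy and free energy the two barriers move by -1.5 kcal/mol (the trifluoromethyl member) and -2.1 kcal/mol (the 4-bromophenyl member): the gap (the 4-bromophenyl member's barrier less the trifluoromethyl member's) goes from -1.3 kcal/mol to -1.9 kcal/mol and so moves by 0.6 kcal/mol. Among 51 counted pairs that 49 reactions of the class form, a single barrier moves by a median of 2.2 kcal/mol, the gap of a pair by a median of 0.3 kcal/mol, signs left aside; eight of ten gaps stay within 0.7 kcal/mol; taken over the 17 pairs whose gap is called in electronic energy: the same order in free energy in 13, the other order in none, too close to call in 4; this pair is among those counted. Should a further pair of this class come up, what the gap is in electronic energy serves as the estimate in free energy, and eight of ten stay within 0.7 kcal/mol of that; the barriers themselves move at least twice as far: 2.2 kcal/mol in the median against 0.3 kcal/mol; these numbers are on the change of the kind of energy alone, not on how true the harmonic treatment is. This pair's gap moves by 0.6 kcal/mol, within the allowance of 0.7 kcal/mol; the order of the two holds, with the 4-bromophenyl member the lower in electronic energy as in free energy.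

How often such an estimate holds was counted on some computed cases of the class; for further cases it may hold less often.

The electronic barriers are better taken from ωB97M-V/def2-TZVP, which on the same geometries gives 21.9 kcal/mol for the trifluoromethyl member and 20.5 kcal/mol for the 4-bromophenyl member.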